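`F/[CH:5]=[CH:9]/[CH:3]=[CH2:1].COC(=O)[CH:8]=[CH2:7]`

Start with the bonds that have to be made and broken, by their labels: what does it take to join C1 to C8 and C5 to C7 in `F/[CH:5]=[CH:9]/[CH:3]=[CH2:1].COC(=O)[CH:8]=[CH2:7]>>COC(=O)[C@H:8]1[CH2:1][CH:3]=[CH:9][C@H:5](F)[CH2:7]1`? The step drawn here, read from left to right, is a Diels-Alder reaction.

What are the two molecules? `[CH2:1]=[CH:3]/[CH:9]=[CH:5]/F` is the diene, a chain of four carbons in the order C1, C3, C9, C5. C1 is a methylene end, double-bonded to C3. A single bond joins C3 to C9, and C9 is double-bonded to C5, the other end of the chain, which carries a fluorine atom and one hydrogen. `[CH2:7]=[CH:8]C(=O)OC` is methyl acrylate. Its double bond joins C7, a methylene end, to C8, which carries the methyl ester group and one hydrogen.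

Now go through the changes, bond by bond. Which bonds form? C1-C8 forms and C5-C7 forms, and each joins an end of the diene to a carbon of the acrylate's double bond. Which bonds break? None breaks outright. C1-C3, C9-C5 and C8-C7 each drop to a single bond, and C3-C9 rises to a double bond. At the saddle point the reacting atoms form a ring of six atoms, and the transition state is exo, with the ester's carbonyl group s-cis to the acrylate's reacting double bond.

What do you get? The product is `COC(=O)[C@H:8]1[CH2:1][CH:3]=[CH:9][C@H:5](F)[CH2:7]1`, with a new six-membered carbon ring whose one double bond joins C3 and C9. C5 bears the fluorine, C8 bears the ester group, and C1 and C7 are ring methylene groups.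

Geometries from B3LYP-D3(BJ)/def2-SVP; on them electronic energies in the gas phase, barriers from the separated molecules. 10.6 kcal/mol at B3LYP-D3(BJ)/def2-SVP, 14.4 kcal/mol at B3LYP-D3(BJ)/def2-TZVP: this step's barrier moves by +3.8 kcal/mol between the two. For that change the class's median is +4.1 kcal/mol over 3,831 steps computed alike; eight of ten lie between +3.3 kcal/mol and +5.1 kcal/mol; this step lies inside that span. What to allow for on a next step of this class computed alike: 1.0 kcal/mol around the barrier at B3LYP-D3(BJ)/def2-SVP with the class's median added, as in eight of ten or more of these steps. This step's own sum, 14.7 kcal/mol, misses its barrier at B3LYP-D3(BJ)/def2-TZVP by 0.3 kcal/mol: within the allowance.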